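All the forecaster saw was the drawn reaction, the bonds that change, the level and the medium; no number of the calculation reached it. The drawing is `C1CCC([C:8]2=[CH:3][C:1](=[O:6])[C:2](=[O:5])[O:4]2)C1>>C1CCC([C:8]([CH:3]=[C:1]=[O:6])=[O:4])C1.[C-:2]#[O+:5]`. As drawn, from left to right, this step is a loss of carbon monoxide from a furan-2,3-dione to an alpha-oxoketene.

Take the drawing apart first. The starting material is a five-membered ring with two neighbouring carbonyl groups. Its ring atoms run C8, C3, C1, C2, O4 and back to C8. C1 carries O6 and C2 carries O5, both as carbonyl oxygens. C3 has one hydrogen, and C8 bears the cyclopentyl group, which is drawn alike on both sides. C2 is bonded to C1 and O4 in the ring, and those two bonds, O4-C2 and C2-C1, are the ones that break. That takes C2 away with O5 attached, as carbon monoxide. What is left is an open chain: O4 on C8, then C3, then C1 with O6. In that chain C1-C3 rises to a double bond, C3-C8 drops to a single bond and O4-C8 rises to a double bond. So the drawn product has a ketene end at C1 and a ketone at C8.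

From there the forecaster reasoned that C2 would lose both ring bonds in one event. It mistakenly thought the lone pair left on C2 and the oxygen pi system would become the triple bond of carbon monoxide; in fact that pair stays on C2, and the third bond comes from a lone pair on O5. The forecaster argued that the ring fragment would gain two new pi bonds at the same time. It reasoned that splitting off a small molecule would help the free-energy barrier, and it guessed a figure for a fragmentation of this kind. The forecaster also reasoned that both breaking bonds were fairly strong sigma bonds to a ring carbon, and that the pi systems would have to reorganize a good deal. It expected a central transition state, with both bonds stretched yet neither one gone. Breaking O4-C2 would let O4 become a carbonyl oxygen conjugated through C8 and C3 with the growing ketene. The forecaster expected C2-C1 to trail a little, and it guessed O4-C2 to be somewhat longer at the transition state.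

Now to the calculation, starting from the reactant ring. The optimised ring has an O4-C2 distance of 1.39 Å at the reactant end of the path and a C2-C1 distance of 1.56 Å. Pulling C2 out of that ring leads to a transition state with a single imaginary frequency of 278i cm-1. On the carbon-oxygen side the optimised structure has an O4-C2 distance of 2.06 Å at the transition state. The forecast of 2.00 Å for O4-C2 came out 0.06 Å too short, which counts as a hit. On the carbon-carbon side stands a C2-C1 distance of 2.07 Å. The forecast of 1.90 Å for C2-C1 came out 0.17 Å too short.

Lengths give the stretch; bond orders say how much of each bond is left. By bond order is meant the Wiberg bond order in the IAO basis, by charge the IAO charge, at B3LYP-D3(BJ)/def2-SVP. For the two breaking bonds the structure carries a bond order of 0.26 for O4-C2 at the transition state and a bond order of 0.37 for C2-C1. Set against the starting ring, O4-C2 has made 75% of its change in bond order, and C2-C1 has made 58% of its change in bond order. The two breaking bonds have made 66% of their change in bond order on average. As to where the top of the path sits, the blind forecast that the transition state would be central does not hold: this is a late transition state.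

On timing, along the path the bonds change in one stage, and along the path C2-C1 lags behind O4-C2. The calculation scores this with a synchronicity of 0.87 at the transition state. In the motion across the top, O4-C2 makes up 36% of the stretching of the two breaking bonds in the imaginary mode, and C2-C1 makes up 64% of the stretching of the two breaking bonds in the imaginary mode.

The chain from O4 to C1 carries a bond order of 1.59 for O4-C8 at the transition state, a bond order of 1.45 for C1-C3 and a bond order of 1.20 for C3-C8. The leaving group has a bond order of 2.38 for C2-O5, and the ketene end has a bond order of 1.94 for O6-C1. For the charges, C2 has 0.47 e on C2 at the reactant end of the path, then 0.27 e on C2 at the transition state. C1 has 0.30 e on C1 at the reactant end of the path, then 0.42 e on C1 at the transition state.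

The energies come last. Unless something else is named, an energy here is a free energy (low modes after Grimme, 1 M) at PBE0-D3(BJ)/def2-TZVP on geometries from B3LYP-D3(BJ)/def2-SVP in the gas phase, and a barrier is counted from the minimum at the reactant end of the path. Splitting the ring into the ketene and carbon monoxide comes with a reaction energy of 16.2 kcal/mol in free energy (low modes after Grimme, 1 M) between the minima at the two ends of the path at PBE0-D3(BJ)/def2-TZVP//B3LYP-D3(BJ)/def2-SVP in the gas phase. The climb to the transition state comes out as a 28.2 kcal/mol barrier in free energy (low modes after Grimme, 1 M) above the minimum at the reactant end of the path at PBE0-D3(BJ)/def2-TZVP//B3LYP-D3(BJ)/def2-SVP in the gas phase. The blind forecast of 29.0 kcal/mol for the barrier in free energy (low modes after Grimme, 1 M) above the minimum at the reactant end of the path at PBE0-D3(BJ)/def2-TZVP//B3LYP-D3(BJ)/def2-SVP in the gas phase came out 0.8 kcal/mol too high, which counts as a hit. For steps of this kind the more reliable ωB97M-V/def2-TZVP puts the reaction energy about 11 kcal/mol lower than PBE0-D3(BJ)/def2-TZVP does, which would make it about +5 kcal/mol in free energy for this step.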